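A poor target, the forecaster thought on seeing `c1(CO/N=C/c2c(n(nc2C)C)Oc2ccc(cc2)Cl)n(nc(CC)[c:7]1[Cl:5])C.c1(F)cc[c:9](cc1)[O-:3]>>Fc1cc[c:9]([O:3][c:7]2c(CO/N=C/c3c(n(nc3C)C)Oc3ccc(cc3)Cl)n(C)nc2CC)cc1.[Cl-:5]`.

What happens here is an attack of an anion at an aromatic carbon that bears a halogen.

In the drawing, C7 of the substrate bears Cl5 and belongs to a five-membered ring with two nitrogens. The ring neighbours of C7 carry an ethyl group and a methylene group, and that methylene links through an oxime ether to a second five-membered ring. O3 is bonded to C9 of the 4-fluorophenoxide and bears the negative charge as drawn. The new bond is C7-O3, and C7-Cl5 breaks. The other chlorine of the substrate, on a benzene ring, stays in place.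

The forecaster reasoned that C7 sat at the most electron-rich site of its ring, with no nitro, cyano or carbonyl group to carry negative charge. It thought the ring nitrogens were badly placed to accept charge from C7. It judged the ethyl group and the methylene to offer little help. The forecaster concluded that the ring could not hold charge, so it judged a stable addition intermediate unlikely. It reasoned that weak contacts with acidic carbon-hydrogen groups would bind the anion to the substrate, and that this binding would be largely lost at the top of the climb. Forcing charge into that ring should add to the cost. Chloride leaving in the same step should give some relief, but the forecaster judged that the ring would remain the main obstacle. For the transition state the forecaster pictured substantial bonding to both partners. It reasoned that the phenoxide would have to press hard to expel chloride, so it expected real bonding in C7-O3 and a clear stretch in C7-Cl5, with C7-O3 longer than in the product.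

The structures and energies come from a neural network potential named OrbMol v2.

Numbers mean gas-phase electronic energy, measured from the complex of the two partners.

The step faces a 44.9 kcal/mol barrier, and the blind forecast of 36.0 kcal/mol for the barrier lay 8.9 kcal/mol too low. For the step as a whole, the computation returns a -22.8 kcal/mol reaction energy, from start to end of the path, with the products together as one complex. Only one starting conformer and arrangement of the partners was followed.

The charges and the Wiberg bond orders stem from GFN2-xTB. Among the bonds around O3 and C7, the computation finds C7-O3 with a bond order of 0.55 at the saddle point, C7-Cl5 with a bond order of 0.75 and C9-O3 with a bond order of 1.19. Between the partners, the 4-fluorophenoxide has given up electron density at the transition state, and the substrate has taken up electron density at the saddle point.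

Now the lengths. For the leaving chloride, the substrate shows C7-Cl5 measuring 1.73 Å at the reactant end, and the saddle point shows C7-Cl5 at 1.89 Å in the transition state. The forecast of 2.12 Å for C7-Cl5 came out 0.23 Å too long. For the incoming oxygen, the product shows C7-O3 at 1.38 Å in the path's last minimum, and the saddle point shows C7-O3 measuring 1.70 Å in the transition state. The forecast of 1.82 Å for C7-O3 proved 0.12 Å too long. The potential imitates ωB97M-V/def2-TZVPD. One shift fitted to DFT on steps of this kind lowered the energy of the saddle point by three tenths of a kcal/mol.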